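Let us start with what is drawn. The ketone `C=C[C:9](=[O:8])[CH:2]=[CH2:1]` carries a vinyl group on each side of the carbonyl carbon C9. One of them, C2 and C1, lines up with C9 and O8 as a chain of four atoms; the other vinyl group stays outside. The partner `[CH:3]1=[CH:6]CC1` is a four-membered ring whose double bond joins C3 and C6. In the product `C=C[C:9]1=[CH:2][CH2:1][C@H:6]2CC[C@H:3]2[O:8]1` C1-C6 forms and O8-C3 forms, so a six-membered ring is closed onto the four-membered one. Inside it C2-C9 rises to a double bond, while C1-C2, C9-O8 and C6-C3 each drop to a single bond. At the transition state the reacting atoms form a ring of six atoms, endo.

How high would one place it from the drawing alone? The forecaster reasoned that a plain alkene is a poor match for a carbonyl-bearing four-atom unit. It thought that rehybridising C3 and C6 should relieve the small ring and ease the climb. For the reaction energy the forecaster argued that turning two pi bonds into two sigma bonds should pay well, and that the ring relief should add to it. It reasoned that giving up a carbonyl pi bond for an enol ether one would take some of that back.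

Now we need a convention: unless something else is named, an energy here is an electronic energy at ωB97M-V/def2-TZVP on geometries from B3LYP-D3(BJ)/def2-SVP in the gas phase, and a barrier is counted from the separated molecules. On that footing the saddle point comes with a barrier of 18.2 kcal/mol in electronic energy above the separated molecules at ωB97M-V/def2-TZVP//B3LYP-D3(BJ)/def2-SVP in the gas phase. As to the height, the blind forecast of 24.0 kcal/mol for the barrier in electronic energy above the separated molecules at ωB97M-V/def2-TZVP//B3LYP-D3(BJ)/def2-SVP in the gas phase lies 5.8 kcal/mol over the calculated value. The blind forecast of -27.0 kcal/mol for the reaction energy in electronic energy between the separate, relaxed molecules of the two sides at ωB97M-V/def2-TZVP//B3LYP-D3(BJ)/def2-SVP in the gas phase lies 9.9 kcal/mol over the calculated value.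

Next we walk through the kinds of energy. With vibrations included, going from electronic energy to electronic energy with zero-point energy at B3LYP-D3(BJ)/def2-SVP in the gas phase raises the barrier, counted from the separated molecules, by 1.6 kcal/mol. One step on, going from electronic energy to enthalpy at B3LYP-D3(BJ)/def2-SVP in the gas phase moves the barrier, counted from the separated molecules, by 0.7 kcal/mol, which counts as about the same. Then the entropy term enters, and going from electronic energy to free energy (harmonic, 1 atm) at B3LYP-D3(BJ)/def2-SVP in the gas phase raises the barrier, counted from the separated molecules, by 14.0 kcal/mol. The treatment after Grimme lets the entropy of each vibration lie between that of a harmonic oscillator and that of a free rotor, nearer the rotor the softer the vibration, while zero-point energy and enthalpy stay harmonic. With it, going from electronic energy to free energy (low modes after Grimme, 1 atm) at B3LYP-D3(BJ)/def2-SVP in the gas phase raises the barrier, counted from the separated molecules, by 14.1 kcal/mol. Changing the standard state, we write down a barrier of 30.3 kcal/mol in free energy (harmonic, 1 M) above the separated molecules at ωB97M-V/def2-TZVP//B3LYP-D3(BJ)/def2-SVP in the gas phase.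

Last, where do we count from? The two partners can meet in a complex, and from there we find a barrier of 21.5 kcal/mol in electronic energy above the complex of the two partners at ωB97M-V/def2-TZVP//B3LYP-D3(BJ)/def2-SVP in the gas phase. For the geometry level, counted from the complex of the two partners the barrier in electronic energy at B3LYP-D3(BJ)/def2-SVP in the gas phase is 4.6 kcal/mol higher than counted from the separated molecules. One caution: in a basis of this size each partner borrows the other's basis functions once the two are close, which lowers the complex and the transition state by a few kcal/mol against the separated molecules (basis-set superposition).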